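`O=C(C(F)(F)F)[C:9]1=[CH:6]CCC[C@@H:3]1[N:2]=[N+:4]=[N-:8]`

I start with the ring, six carbons as drawn. C3 carries a hydrogen and the azide chain, bound through N2, and that chain runs on through N4 to the end atom N8. C3 is bonded to C9. C9 carries the trifluoroacetyl group, a carbonyl group bearing a trifluoromethyl group, and C9 is doubly bonded to C6. C6 carries one hydrogen. The other three ring carbons are methylene groups, and I leave them aside. Now I write the step down: `O=C(C(F)(F)F)[C:9]1=[CH:6]CCC[C@@H:3]1[N:2]=[N+:4]=[N-:8]>>O=C(C(F)(F)F)[C:9]1=[CH:3]CCC[C@H:6]1[N:8]=[N+:4]=[N-:2]`.

I read the changes off the two sides. N8-C6 forms. N2-C3 breaks. C3-C9 rises to a double bond. C9-C6 drops to a single bond. The trifluoroacetyl group stays on C9 on both sides. N8 is now the atom bound to the ring, and N2 is the free end of the chain.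

As drawn, from left to right, this step is a [3,3]-sigmatropic shift of an allylic azide (Winstein rearrangement). The two sides of this step are mirror images of one molecule, which a drawing without stereo marks does not show: the step is degenerate.

I fix the structures next. The saddle point and the minima on both sides were optimised at B3LYP-D3(BJ)/def2-SVP in the gas phase. Every other level is a single point on those structures. Two questions stay open. How high is the saddle point above the reactant at the level of the optimisation? What does each other level do to that number? Barriers are counted from the reactant at its lowest located minimum; unless something else is named they are given in electronic energy, in the gas phase, at B3LYP-D3(BJ)/def2-SVP.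

I take the other levels one at a time, shifts first. In electronic energy in the gas phase, the change from B3LYP-D3(BJ)/def2-SVP to M06-2X/6-31G(d)//B3LYP-D3(BJ)/def2-SVP raises the barrier, counted from the reactant at its lowest located minimum, by 2.4 kcal/mol. I move on to the next one, and in electronic energy in the gas phase, the change from B3LYP-D3(BJ)/def2-SVP to PBE0-D3(BJ)/def2-TZVP//B3LYP-D3(BJ)/def2-SVP raises the barrier, counted from the reactant at its lowest located minimum, by 1.2 kcal/mol. Two levels remain, with one functional and two basis sets. In electronic energy in the gas phase, the change from B3LYP-D3(BJ)/def2-SVP to ωB97X-D/def2-SVP//B3LYP-D3(BJ)/def2-SVP raises the barrier, counted from the reactant at its lowest located minimum, by 5.8 kcal/mol. On the second of that pair, in electronic energy in the gas phase, the change from B3LYP-D3(BJ)/def2-SVP to ωB97X-D/def2-TZVP//B3LYP-D3(BJ)/def2-SVP raises the barrier, counted from the reactant at its lowest located minimum, by 4.3 kcal/mol.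

I have the shifts. I still owe the barriers themselves, in the same order of levels. With the saddle point and the minima on both sides kept as optimised at B3LYP-D3(BJ)/def2-SVP, the barrier in electronic energy above the reactant at its lowest located minimum in the gas phase comes to 25.8 kcal/mol at B3LYP-D3(BJ)/def2-SVP, 28.2 kcal/mol at M06-2X/6-31G(d), 27.0 kcal/mol at PBE0-D3(BJ)/def2-TZVP, 31.6 kcal/mol at ωB97X-D/def2-SVP and 30.1 kcal/mol at ωB97X-D/def2-TZVP.

Now the two sides of the step, set against each other level by level. I begin with a reaction energy of 0.0 kcal/mol in electronic energy between the separate, relaxed molecules of the two sides at B3LYP-D3(BJ)/def2-SVP in the gas phase. Next stands a reaction energy of 0.0 kcal/mol in electronic energy between the separate, relaxed molecules of the two sides at M06-2X/6-31G(d)//B3LYP-D3(BJ)/def2-SVP in the gas phase. Then comes a reaction energy of 0.0 kcal/mol in electronic energy between the separate, relaxed molecules of the two sides at PBE0-D3(BJ)/def2-TZVP//B3LYP-D3(BJ)/def2-SVP in the gas phase. After that I write down a reaction energy of 0.0 kcal/mol in electronic energy between the separate, relaxed molecules of the two sides at ωB97X-D/def2-SVP//B3LYP-D3(BJ)/def2-SVP in the gas phase. I close the list with a reaction energy of 0.0 kcal/mol in electronic energy between the separate, relaxed molecules of the two sides at ωB97X-D/def2-TZVP//B3LYP-D3(BJ)/def2-SVP in the gas phase.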